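`COC(C[C:3]1([F:2])[N:6]=[N:9]1)OC>>COC(C[C:3][F:2])OC.[N:6]#[N:9]`

`CC(C)(C)OC[C:3]1(F)[N:6]=[N:9]1>>CC(C)(C)OC[C:3]F.[N:6]#[N:9]`

The two reactions shown share their class: either one, taken from left to right as drawn, is a loss of dinitrogen from a diazirine to a carbene. The dimethoxymethyl member and the tert-butoxy member differ in one group: the dimethoxymethyl member has a carbon bearing two methoxy groups and a hydrogen, and the tert-butoxy member has an oxygen bearing a tertiary butyl group. The left-hand side of each reaction is one molecule containing a three-membered ring made of one carbon and two nitrogens. The ring carbon is C3, and it carries F2 and a methylene carbon outside the ring. N6 and N9 are the ring nitrogens, joined to each other by a double bond. The right-hand side of each reaction consists of two molecules: dinitrogen, made of N6 and N9, and the carbene centred on C3. In both reactions, C3-N6 and C3-N9 are gone on the right-hand side, and N6-N9 is drawn there as a triple bond. No bond joins two atoms that are unbonded on the left-hand side. The changed group stands on the methylene carbon on both sides of each reaction, with that carbon lying between the group and C3.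

At neither level is a structure relaxed again: reactants and products stand as optimised at B3LYP-D3(BJ)/def2-SVP; lower means further towards the negative; at 1.0 kcal/mol or less apart, two reaction energies are too close to call; gas phase and electronic energy are common to the four reaction energies; one definition serves both members: right-hand side less left-hand side, taken between the separate, relaxed molecules of the two sides. The dimethoxymethyl member has a reaction energy of 12.3 kcal/mol at B3LYP/def2-SVP, the tert-butoxy member one of 10.5 kcal/mol; the difference comes to 1.8 kcal/mol, and the lower value belongs to the tert-butoxy member. At B3LYP-D3(BJ)/def2-SVP the dimethoxymethyl member shows a reaction energy of 14.9 kcal/mol, the tert-butoxy member one of 14.0 kcal/mol: too close to call, the difference being 0.9 kcal/mol. On paper, the tert-butoxy member's reaction forwards and the dimethoxymethyl member's backwards add up to an exchange, whose energy is the tert-butoxy member's reaction energy less the dimethoxymethyl member's. On going from B3LYP/def2-SVP to B3LYP-D3(BJ)/def2-SVP the reaction energy of the dimethoxymethyl member shifts by +2.6 kcal/mol, the one of the tert-butoxy member by +3.5 kcal/mol; the difference between the two changes by 0.9 kcal/mol, from -1.8 kcal/mol to -0.9 kcal/mol. The count for this class covers 102 pairs built from 78 reactions: one reaction energy shifts by 2.9 kcal/mol and a pair's difference by 0.4 kcal/mol (median sizes); in eight pairs out of ten the difference changes by 1.3 kcal/mol at most; a lower member is named at B3LYP/def2-SVP in 71 pairs; at B3LYP-D3(BJ)/def2-SVP that member stays lower in 55, gives way in 1, and the call is too close in 15; this pair is one of the pairs counted for the class. Looking ahead to the next pair of this class, take the difference as it stands at B3LYP/def2-SVP and use that value at B3LYP-D3(BJ)/def2-SVP: eight pairs out of ten stay within 1.3 kcal/mol; the lower member stays the lower in 55 of 71 pairs that can be ranked; for a single reaction energy the median shift is 2.9 kcal/mol: at least twice a difference's 0.4 kcal/mol; what is measured is the change of level, not the error of either level. In this pair the difference changes by 0.9 kcal/mol, within the rule's 1.3 kcal/mol; the ranking that can be given at B3LYP/def2-SVP, with the tert-butoxy member lower, is too close to call at B3LYP-D3(BJ)/def2-SVP.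

How often such an estimate holds was counted on some computed cases of the class; for further cases it may hold less often.

B3LYP-D3(BJ)/def2-SVP puts the reaction energies too high: on the same geometries ωB97M-V/def2-TZVP gives +8.4 kcal/mol for the dimethoxymethyl member and +6.9 kcal/mol for the tert-butoxy member.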